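Question: how far along its path does the saddle point of the step below lie, and where does that position stand among the steps of its class?

The step as drawn is `C[Si](C)(C)[C:1]1=[CH:6][CH2:2][S:7](=O)(=O)[C@@H:4]1C>>C[Si](C)(C)/[C:1](=[CH:4]/C)[CH:6]=[CH2:2].O=[S:7]=O`. The trimethylsilyl group sits on C1, the methyl group on C4, and two oxygen atoms on S7. C4 also carries one hydrogen and is a stereocentre as drawn, while C2 carries two hydrogens. C1 and C4 are bonded to each other, so the trimethylsilyl group and the methyl group stand on neighbouring carbon atoms. Of the two carbon atoms bonded to S7, C4 bears the methyl group and C2 bears hydrogens alone. C6 stands between C1 and C2 and carries one hydrogen and no other group. The ring of the reactant has five members, four carbon atoms and one sulfur atom, and it holds one carbon-carbon double bond.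

As drawn, from left to right, this step is a cheletropic loss of sulfur dioxide from a 3-sulfolene to a diene.

Between the two sides of the equation, the sulfur atom leaves the ring with both of its oxygen atoms. C4-S7 breaks, and C2-S7 breaks in the same step. The products are the diene `[CH2:2]=[CH:6]/[C:1](=[CH:4]\C)[Si](C)(C)C` and sulfur dioxide, `O=S=O`. The four carbon atoms of the ring stay joined as an open chain, running C4, C1, C6, C2. Within this chain C1-C6 drops to a single bond, C4-C1 rises to a double bond, and C6-C2 rises to a double bond. In the diene the trimethylsilyl group is still on C1, now an inner carbon atom of the chain, and the methyl group is still on C4, now an outer one. C2 keeps both hydrogens and becomes the methylene end of the diene. The stereocentre at C4 is gone in the product, where C4 is a doubly bonded carbon atom with the methyl group and one hydrogen. The sulfur atom ends with its two oxygen atoms and no carbon neighbour.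

How far a bond has come means the share that it has made of its change in Wiberg bond order between the path's two ends; energies are electronic, at B3LYP-D3(BJ)/def2-SVP, in the gas phase, counted from the minimum at the reactant end of the path. This step's barrier is 22.4 kcal/mol and its reaction energy +0.5 kcal/mol. The saddle point has C4-S7 at 2.28 Å (bond order 0.36) and C2-S7 at 2.42 Å (bond order 0.30). On the mean the two breaking bonds have come 57% of their way at the saddle point; the 408 steps of its class computed alike show a median of 54%, eight of ten between 50% and 58%: this step lies at the upper edge of that span, within a point of its end. Halved at the median of their reaction energies, +1.1 kcal/mol, these steps show a median of 54% at the saddle points of the half with the lower reaction energies and of 55% in the other half: within a point of each other: in this class the two halves do not part; this step is of the half with the lower reaction energies. Over 87 classes computed alike the classes' saddle points lie at a median of 27% in the most downhill third of the classes, by their median reaction energies (-107.9 kcal/mol to -31.5 kcal/mol), of 39% in the middle third and of 51% in the third at the uphill end (-9.5 kcal/mol to +39.7 kcal/mol); this step's class, at +1.1 kcal/mol, stands in the last third; for related steps textbooks know this direction, the more downhill the earlier the saddle point, as the Hammond postulate. Eight of ten or more of the steps of this step's class keep within 4 points of its median; allow for as much on a next step of the class. With the geometries unchanged, a better level, ωB97M-V/def2-TZVP, gives this step a barrier of 37.9 kcal/mol and a reaction energy of +15.0 kcal/mol. At ωB97M-V/def2-TZVP the median reaction energy for this step's class would be about +14 kcal/mol in place of +1.1 kcal/mol.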